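A: Start with what is drawn. The reactant `[H]/N=[c:1]1\[n:9][c:5](C)[c:2]1=O` is a ring of four atoms: C1, N9, C5 and C2. C1 carries an exocyclic imine group, C2 an exocyclic carbonyl oxygen, and C5 a methyl group.

B: And the products?

A: `C[C:5]#[N:9]` and `N=[C:1]=[C:2]=O`. C2-C5 breaks and C1-N9 breaks. C5 and N9 leave as one fragment with the methyl group, while C1 and C2 keep the imine nitrogen and the oxygen.

B: What would one expect from the structures alone?

A: A forecaster who saw no numbers reasoned that a symmetric opening of such a ring is orbitally disfavoured, so that one bond should stretch while the other stays intact. It expected the second bond to give way afterwards, so the path would run in two stages. It thought that the more polar bond should go first, with N9 expected to take up the developing lone pair. The forecaster argued that opening the other bond first would place charges on C2 and C5 that it judged to be poorly accommodated.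

B: And the position and height of the saddle point?

A: The forecaster assumed a destabilised ring and stable fragments (a mistake for the cumulene fragment, which is highly reactive and short-lived), so it expected a central transition state. It reasoned that relief of the ring's electronic destabilisation should keep the barrier under that of a saturated ring of the same size.

B: Then follow the path. What are the conventions?

A: For the energies, what follows is electronic energy at B3LYP-D3(BJ)/def2-SVP in the gas phase wherever nothing else is named, with each barrier counted from the minimum at the reactant end of the path. On the bond analysis, the bond orders are of Wiberg's kind, in the IAO basis and the charges are IAO charges.

B: Where do the two breaking bonds stand in the opening part of the stretch?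

A: Look at both ring bonds side by side: at 27% of the stretch of the path in which the bonds change the electronic energy at B3LYP-D3(BJ)/def2-SVP in the gas phase is 31.8 kcal/mol above the minimum at the reactant end of the path, with C2-C5 at 1.52 Å (bond order 0.88), C1-N9 at 1.93 Å (0.60).

B: Next I would look at the same two bonds at the top of the profile. Where is that?

A: The transition state comes at 73% of the stretch of the path in which the bonds change. There, at 73% of the stretch of the path in which the bonds change the electronic energy at B3LYP-D3(BJ)/def2-SVP in the gas phase is 46.8 kcal/mol above the minimum at the reactant end of the path, with C2-C5 at 1.88 Å (bond order 0.41), C1-N9 at 2.49 Å (0.17).

B: Which bond has come further there?

A: C1-N9 is further along than C2-C5 at the transition state. For each bond there is a midpoint of its change: C1-N9 reaches half of its change at 37% of the stretch of the path in which the bonds change, and C2-C5 reaches half of its change at 71% of that stretch.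

B: What of the sequence, then?

A: The blind forecast that C1-N9 would change before C2-C5 along the path holds: along the path C1-N9 changes before C2-C5.

B: Does the profile break into separate parts?

A: On the form of the path, the forecast that the path would run in two stages does not hold: the path has a single stage.

B: And the place of the saddle point?

A: The forecast that the transition state would be central does not hold: judged by how far the bond changes have come, the transition state is late.

B: How high is the climb?

A: The path's own top corresponds to a 46.8 kcal/mol barrier in electronic energy above the minimum at the reactant end of the path at B3LYP-D3(BJ)/def2-SVP in the gas phase. Single points on the same geometries yield a 52.3 kcal/mol barrier in electronic energy above the minimum at the reactant end of the path at ωB97M-V/def2-TZVP//B3LYP-D3(BJ)/def2-SVP in the gas phase.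

B: And the height against the blind number?

A: As to the height, the blind forecast of 26.0 kcal/mol for the barrier in electronic energy above the minimum at the reactant end of the path at B3LYP-D3(BJ)/def2-SVP in the gas phase lies 20.8 kcal/mol under the calculated value.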